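The forecaster had before it only the drawn structures, the list of bonds that change, the level of theory and the medium; no energy, no length and no bond order from the calculation was available to it. The structures themselves are quickly described. Partner A is `C[c:9]1[cH:6][cH:5][c:8](C)o1`, which bears C5, C6, C8 and C9, and partner B is `[CH2:7]=[CH:2][N+](=O)[O-]`, which bears C2 and C7. In partner A the ring oxygen is joined to C8 and C9, each of which also carries a methyl group, while C5 and C6 are the two ring carbons that bear hydrogen. In partner B the nitro group stands on C2, and C7 is a methylene end. The product `C[C@:9]12[CH:6]=[CH:5][C@:8](C)(O1)[C@@H:2]([N+](=O)[O-])[CH2:7]2` requires that C9-C7 forms and C8-C2 forms, so that the reacting atoms make a ring of six at the endo transition state.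

From these structures the forecaster reasoned that the cyclic conjugation of partner A would have to be surrendered in part, which should add to the barrier. It thought that the two methyl groups and the nitro group would bring the frontier orbitals of the partners nearer to each other, so the barrier was expected to stay within easy reach. The forecaster argued that the nitro group would polarise the alkene and that C7 would be the carbon attacked first. C9-C7 was therefore expected to be the shorter of the two new contacts at the saddle point, and C8-C2 was expected to be still stretched. With one bond advanced and the other not, the forecaster concluded that the transition state would be early.

Geometry comes before energy. The optimised saddle point is characterised by a single imaginary frequency of 459i cm-1, and it has C9-C7 at 1.93 Å at the transition state. For this contact, the forecast of 2.12 Å for C9-C7 came out 0.19 Å too long. The other new bond appears with C8-C2 at 2.39 Å. The forecast of 2.60 Å for C8-C2 came out 0.21 Å too long.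

How far the bonding has come is a separate question from distance, and it needs a definition: by bond order is meant the Wiberg bond order in the IAO basis, by charge the IAO charge, at B3LYP-D3(BJ)/def2-SVP. On that measure, C9-C7 has covered 57% of the way to its product bond order at the transition state, whereas C8-C2 has covered 27% of the way to its product bond order. The calculation further indicates that the two forming bonds have made 42% of their change in bond order on average. Regarding the position of the saddle point along the path, the blind forecast that the transition state would be early does not hold: this is a central transition state.

The energy remains, and a convention has to be fixed for it: what follows is electronic energy at ωB97M-V/def2-TZVP on geometries from B3LYP-D3(BJ)/def2-SVP in the gas phase wherever nothing else is named, with each barrier counted from the separated molecules. At the level of the geometry optimisation, the 21.1 kcal/mol of electronic energy to distort partner A, the 14.1 kcal/mol of electronic energy to distort partner B and the electronic interaction energy of -27.5 kcal/mol between them add up to the barrier of 7.7 kcal/mol in electronic energy above the separated molecules at B3LYP-D3(BJ)/def2-SVP in the gas phase. The single-point treatment yields a barrier in electronic energy above the separated molecules at ωB97M-V/def2-TZVP//B3LYP-D3(BJ)/def2-SVP in the gas phase that comes to 12.3 kcal/mol. As to the height of that climb, the blind forecast of 14.0 kcal/mol for the barrier in electronic energy above the separated molecules at ωB97M-V/def2-TZVP//B3LYP-D3(BJ)/def2-SVP in the gas phase came out 1.7 kcal/mol too high, which counts as a hit.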